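The bond that has to go in `CCOC1(OCC)C[C:8]([C:10](=[O:7])[O-:6])([N+:2](=[O:1])[O-:3])C1>>CCOC1(OCC)C[C:8](=[N+:2]([O-:1])[O-:3])C1.[C:10](=[O:7])=[O:6]` is C10-C8, which breaks, and no new bond between two separate atoms is drawn. O6-C10 rises to a double bond, so C10 departs with both of its oxygens as carbon dioxide. C8-N2 rises to a double bond and N2-O1 drops to a single bond. In the product, O1 and O3 each carry a formal negative charge on the positive nitrogen N2, while the formal negative charge of the carboxylate oxygen O6 is gone. The four-membered ring with its two ethoxy groups is drawn unchanged on both sides.

The step drawn here, read from left to right, is a loss of carbon dioxide from a nitroacetate anion.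

How high is the climb from the reactant to the saddle point? And which quantity is meant when one number is quoted for that climb? The setting, unless another is named: electronic energy, ωB97M-V/def2-TZVP//B3LYP-D3(BJ)/ma-def2-SVP (with p functions on hydrogen), a conductor-like polarizable continuum model of water, with a barrier measured from the reactant at its lowest located minimum; the geometries were optimised in that medium too. The saddle point of this step stands at a 19.7 kcal/mol barrier above the reactant at its lowest located minimum, in electronic energy at ωB97M-V/def2-TZVP//B3LYP-D3(BJ)/ma-def2-SVP (with p functions on hydrogen) in a conductor-like polarizable continuum model of water.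

What happens to that number once vibrations enter the count? Zero-point energy is the vibrational energy that a molecule keeps even in its ground state. With this term included, the calculation places the saddle point at a 17.8 kcal/mol barrier above the reactant at its lowest located minimum, in electronic energy with zero-point energy at ωB97M-V/def2-TZVP//B3LYP-D3(BJ)/ma-def2-SVP (with p functions on hydrogen) in a conductor-like polarizable continuum model of water. Seen as a shift, going from electronic energy to electronic energy with zero-point energy at B3LYP-D3(BJ)/ma-def2-SVP (with p functions on hydrogen) in a conductor-like polarizable continuum model of water lowers the barrier, counted from the reactant at its lowest located minimum, by 1.9 kcal/mol.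

Next in line comes an 18.1 kcal/mol barrier above the reactant at its lowest located minimum, in enthalpy at ωB97M-V/def2-TZVP//B3LYP-D3(BJ)/ma-def2-SVP (with p functions on hydrogen) in a conductor-like polarizable continuum model of water. As a shift, going from electronic energy to enthalpy at B3LYP-D3(BJ)/ma-def2-SVP (with p functions on hydrogen) in a conductor-like polarizable continuum model of water lowers the barrier, counted from the reactant at its lowest located minimum, by 1.6 kcal/mol.

Free energy brings two further choices with it: how the low modes are treated, and which standard state applies. Does either of them move the number? The harmonic treatment comes to a 17.6 kcal/mol barrier above the reactant at its lowest located minimum, in free energy (harmonic, 1 atm) at ωB97M-V/def2-TZVP//B3LYP-D3(BJ)/ma-def2-SVP (with p functions on hydrogen) in a conductor-like polarizable continuum model of water. Its shift is this: going from electronic energy to free energy (harmonic, 1 atm) at B3LYP-D3(BJ)/ma-def2-SVP (with p functions on hydrogen) in a conductor-like polarizable continuum model of water lowers the barrier, counted from the reactant at its lowest located minimum, by 2.1 kcal/mol. Replacing the treatment of the low modes yields a 17.5 kcal/mol barrier above the reactant at its lowest located minimum, in free energy (low modes after Grimme, 1 atm) at ωB97M-V/def2-TZVP//B3LYP-D3(BJ)/ma-def2-SVP (with p functions on hydrogen) in a conductor-like polarizable continuum model of water. Here too there is a shift: going from electronic energy to free energy (low modes after Grimme, 1 atm) at B3LYP-D3(BJ)/ma-def2-SVP (with p functions on hydrogen) in a conductor-like polarizable continuum model of water lowers the barrier, counted from the reactant at its lowest located minimum, by 2.2 kcal/mol.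

Now the standard state. The harmonic treatment then comes to a 17.6 kcal/mol barrier above the reactant at its lowest located minimum, in free energy (harmonic, 1 M) at ωB97M-V/def2-TZVP//B3LYP-D3(BJ)/ma-def2-SVP (with p functions on hydrogen) in a conductor-like polarizable continuum model of water. The matching shift runs as follows: going from electronic energy to free energy (harmonic, 1 M) at B3LYP-D3(BJ)/ma-def2-SVP (with p functions on hydrogen) in a conductor-like polarizable continuum model of water lowers the barrier, counted from the reactant at its lowest located minimum, by 2.1 kcal/mol. With the low modes replaced as well, the calculation arrives at a 17.5 kcal/mol barrier above the reactant at its lowest located minimum, in free energy (low modes after Grimme, 1 M) at ωB97M-V/def2-TZVP//B3LYP-D3(BJ)/ma-def2-SVP (with p functions on hydrogen) in a conductor-like polarizable continuum model of water. Once more as a shift, going from electronic energy to free energy (low modes after Grimme, 1 M) at B3LYP-D3(BJ)/ma-def2-SVP (with p functions on hydrogen) in a conductor-like polarizable continuum model of water lowers the barrier, counted from the reactant at its lowest located minimum, by 2.2 kcal/mol.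

The remaining variable is the level of theory. What does each level make of this one saddle point? Level after level on the same structures (the saddle point and the minima on both sides, from B3LYP-D3(BJ)/ma-def2-SVP (with p functions on hydrogen)), the barrier in electronic energy above the reactant at its lowest located minimum in a conductor-like polarizable continuum model of water reads 15.5 kcal/mol at B3LYP-D3(BJ)/ma-def2-SVP (with p functions on hydrogen), 17.9 kcal/mol at M06-2X/def2-TZVP, 17.0 kcal/mol at PBE0-D3(BJ)/def2-TZVP, 17.9 kcal/mol at ωB97X-D/def2-TZVP and 19.7 kcal/mol at ωB97M-V/def2-TZVP.

Where does the step lead?
The step has a 10.7 kcal/mol reaction energy between the minima at the two ends of the path, in electronic energy at B3LYP-D3(BJ)/ma-def2-SVP (with p functions on hydrogen) in a conductor-like polarizable continuum model of water.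
It also has a 13.3 kcal/mol reaction energy between the minima at the two ends of the path, in electronic energy at ωB97M-V/def2-TZVP//B3LYP-D3(BJ)/ma-def2-SVP (with p functions on hydrogen) in a conductor-like polarizable continuum model of water.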